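`CC(=O)N1[CH2:8][CH:3]=[C:2](c2cccc(C#N)c2)[CH2:6]1`

How high is the barrier for this step, and which of the numbers I could quote is the barrier?

Start with what the drawing shows. The ring nitrogen carries an acetyl group, and its two neighbours in the ring are C8 and C6, each a methylene carbon. C3 and C2 lie between them, joined by a double bond. C2, the neighbour of C6, bears a phenyl ring with a cyano group on it, and C3 bears only hydrogen. The step as drawn is `CC(=O)N1[CH2:8][CH:3]=[C:2](c2cccc(C#N)c2)[CH2:6]1>>CC(=O)n1[cH:8][cH:3][c:2](-c2cccc(C#N)c2)[cH:6]1.[H][H]`. The step drawn here, read from left to right, is a loss of dihydrogen from a five-membered ring (a 1,4-elimination across the ring). In bond terms, H8-C8 and C6-H6 break and H8-H6 forms. In the drawn product, C8-C3 and C2-C6 rise to double bonds and C3-C2 drops to a single bond. The product ring has five members and is aromatic.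

What would one expect from these structures alone? The forecaster reasoned that both carbon-hydrogen bonds would have to weaken a long way before the new hydrogen-hydrogen bond and the aromatic ring paid anything back. It judged that the acetyl group and the cyanophenyl group would not change that picture much. The forecaster reasoned that two carbon-hydrogen bonds would be traded for one hydrogen-hydrogen bond and one extra carbon-carbon pi bond in the ring. It judged the aromatic gain of an acylated ring to be modest, and it expected the two sides to lie close in electronic energy, with the products slightly above the reactant.

What follows is electronic energy at ωB97M-V/def2-TZVP on geometries from B3LYP-D3(BJ)/def2-SVP in the gas phase, with each barrier counted from the reactant at its lowest located minimum, wherever nothing else is named. The saddle point lies at a 60.4 kcal/mol barrier in electronic energy above the reactant at its lowest located minimum at ωB97M-V/def2-TZVP//B3LYP-D3(BJ)/def2-SVP in the gas phase. The blind forecast of 45.0 kcal/mol for the barrier in electronic energy above the reactant at its lowest located minimum at ωB97M-V/def2-TZVP//B3LYP-D3(BJ)/def2-SVP in the gas phase was 15.4 kcal/mol too low.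

Now go from the bare electronic energy through the other kinds of energy, one at a time. The first stop is a 55.4 kcal/mol barrier in electronic energy with zero-point energy above the reactant at its lowest located minimum at ωB97M-V/def2-TZVP//B3LYP-D3(BJ)/def2-SVP in the gas phase. Then comes a 54.9 kcal/mol barrier in enthalpy above the reactant at its lowest located minimum at ωB97M-V/def2-TZVP//B3LYP-D3(BJ)/def2-SVP in the gas phase. What enters the rate of a step is the cost of reaching the saddle point from the reactant at a given temperature and pressure. The harmonic version is a 56.0 kcal/mol barrier in free energy (harmonic, 1 atm) above the reactant at its lowest located minimum at ωB97M-V/def2-TZVP//B3LYP-D3(BJ)/def2-SVP in the gas phase. Its companion is a 55.8 kcal/mol barrier in free energy (low modes after Grimme, 1 atm) above the reactant at its lowest located minimum at ωB97M-V/def2-TZVP//B3LYP-D3(BJ)/def2-SVP in the gas phase. A change of standard state brings a 56.0 kcal/mol barrier in free energy (harmonic, 1 M) above the reactant at its lowest located minimum at ωB97M-V/def2-TZVP//B3LYP-D3(BJ)/def2-SVP in the gas phase and a 55.8 kcal/mol barrier in free energy (low modes after Grimme, 1 M) above the reactant at its lowest located minimum at ωB97M-V/def2-TZVP//B3LYP-D3(BJ)/def2-SVP in the gas phase.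

The count also has a starting point to choose. From a second starting point comes a 60.4 kcal/mol barrier in electronic energy above the minimum at the reactant end of the path at ωB97M-V/def2-TZVP//B3LYP-D3(BJ)/def2-SVP in the gas phase.

Last comes where the step leads. The step carries a 15.6 kcal/mol reaction energy in electronic energy between the minima at the two ends of the path at ωB97M-V/def2-TZVP//B3LYP-D3(BJ)/def2-SVP in the gas phase. The calculation also gives a 14.4 kcal/mol reaction energy in electronic energy between the minima at the two ends of the path at B3LYP-D3(BJ)/def2-SVP in the gas phase. The separate molecules show a 17.0 kcal/mol reaction energy in electronic energy between the separate, relaxed molecules of the two sides at ωB97M-V/def2-TZVP//B3LYP-D3(BJ)/def2-SVP in the gas phase. The blind forecast of 3.0 kcal/mol for the reaction energy in electronic energy between the separate, relaxed molecules of the two sides at ωB97M-V/def2-TZVP//B3LYP-D3(BJ)/def2-SVP in the gas phase was 14.0 kcal/mol too low.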